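Start with the drawings, `[O:10]=[C:8]1[CH:1]=[C:3](c2cccc(Cl)c2)[O:9][C:4]1=[O:6]` and `[O:10]=[C:8]1[CH:1]=[C:3](C(F)F)[O:9][C:4]1=[O:6]`. Both are five-membered rings holding one ring oxygen and two carbonyl groups side by side. In the labelled drawing, C4 and C8 are the carbonyl carbons, O9 is the ring oxygen bonded to C4, and C1 and C3 carry the ring double bond. On C3 one molecule has a 3-chlorophenyl group and the other a difluoromethyl group, and that is the only change.

The reaction as drawn for the aryl case is `Clc1cccc([C:3]2=[CH:1][C:8](=[O:10])[C:4](=[O:6])[O:9]2)c1>>Clc1cccc([C:3]([CH:1]=[C:8]=[O:10])=[O:9])c1.[C-:4]#[O+:6]`. Two bonds break, O9-C4 and C4-C8, and C4 leaves with O6 as carbon monoxide. What stays behind is an open chain. In it, O9-C3 rises to a double bond, C1-C3 drops to a single bond and C8-C1 rises to a double bond, giving a ketone at C3 and a ketene at the far end, while in the departing carbon monoxide C4-O6 rises to a triple bond. The varied group stands on C3, an atom that neither breaking bond touches, but C3 is joined directly to O9, one end of O9-C4.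

The forecaster reasoned that an aryl ring on C3 would conjugate with the developing ketone and the ketene chain at the transition state. It expected the difluoromethyl group to offer no such conjugation. It argued that the fluorine dipoles would oppose the growing carbonyl dipole. The forecaster thought the group sat too far from the reacting bonds to open a wide gap. The forecaster expected the 3-chlorophenyl member to have the lower barrier and guessed a figure for the gap.

Energies are given in electronic energy at ωB97M-V/def2-TZVP//B3LYP-D3(BJ)/def2-SVP in the gas phase, unless something else is named, and a barrier is counted from the reactant at its lowest located minimum. The blind forecast that the 3-chlorophenyl member would have the lower barrier does not hold: the barrier in electronic energy above the reactant at its lowest located minimum at ωB97M-V/def2-TZVP//B3LYP-D3(BJ)/def2-SVP in the gas phase for the difluoromethyl member, 24.6 kcal/mol, is lower than that for the 3-chlorophenyl member, 27.8 kcal/mol. On the size of the gap, the blind forecast of 2.0 kcal/mol for the gap by which the 3-chlorophenyl member would lie below the other, both barriers taken in electronic energy above the reactant at its lowest located minimum at ωB97M-V/def2-TZVP//B3LYP-D3(BJ)/def2-SVP in the gas phase, came out 5.2 kcal/mol too large. In the calculation, the barrier in electronic energy above the reactant at its lowest located minimum at ωB97M-V/def2-TZVP//B3LYP-D3(BJ)/def2-SVP in the gas phase of the 3-chlorophenyl member lies 3.2 kcal/mol above that of the difluoromethyl member.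

Now the transition states, taken bond by bond. For this part, the bond orders are of Wiberg's kind, in the IAO basis, at B3LYP-D3(BJ)/def2-SVP. The group stands on C3, and C3 is joined to O9. The bond to take up now is O9-C4, with C4-C8 beside it, the other bond to the departing carbon. The optimised aryl structure has O9-C4 at 2.08 Å and C4-C8 at 2.07 Å at the transition state of the 3-chlorophenyl member. The other structure has O9-C4 at 2.07 Å and C4-C8 at 2.01 Å at the transition state of the difluoromethyl member. Setting the two members side by side, the two members are about the same in the O9-C4 distance, the mean share of their change in bond order that the two breaking bonds have made and the synchronicity, all at the transition state.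

Within each member, the two breaking bonds can be compared with one another. For the aryl case, O9-C4 is further along than C4-C8 at the transition state of the 3-chlorophenyl member. For the fluorinated case, O9-C4 is further along than C4-C8 at the transition state of the difluoromethyl member. As for the place of these structures on the path, the transition state is late in both members.

The step ends with the ring opened and carbon monoxide set free, and the reaction energy in electronic energy between the separate, relaxed molecules of the two sides at ωB97M-V/def2-TZVP//B3LYP-D3(BJ)/def2-SVP in the gas phase for the difluoromethyl member, 9.9 kcal/mol, is lower than that for the 3-chlorophenyl member, 13.8 kcal/mol. A second pair of barriers comes from the method behind the geometries: the barrier in electronic energy above the reactant at its lowest located minimum at B3LYP-D3(BJ)/def2-SVP in the gas phase for the difluoromethyl member, 23.9 kcal/mol, is lower than that for the 3-chlorophenyl member, 28.0 kcal/mol.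

And the C4-C8 distance at the transition state, does it go along with the barrier here?

In this pair the lower barrier in electronic energy above the reactant at its lowest located minimum at ωB97M-V/def2-TZVP//B3LYP-D3(BJ)/def2-SVP in the gas phase goes with the shorter C4-C8 distance at the transition state.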